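You begin with what sits on and next to the reacting atoms, a silicon group on a methylene carbon at one end of the chain and a methyl group at the other, in the step as drawn: `C/[CH:6]=[CH:8]/[CH2:1][SiH2:3]c1cccc([N+](=O)[O-])c1>>C[C@H:6]([CH:8]=[CH2:1])[SiH2:3]c1cccc([N+](=O)[O-])c1`. As drawn, from left to right, this step is a 1,3-silyl shift of an allylsilane.

Start at silicon. Si3 carries two hydrogens, an aryl ring and the methylene carbon C1. The ring has a nitro group meta to silicon. What is C1 joined to? To C8, by a single bond, and C8 is joined by a double bond to C6. C6 carries the methyl group and one hydrogen, C8 carries one hydrogen, and C1 carries two. The double bond is drawn trans, with the methyl group and C1 on opposite sides of it. The reactant has no stereocentre, and its only ring is the six-membered aryl ring.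

Which bonds change? One forms, one breaks, and two change their order. Si3-C1 breaks. Si3-C6 forms. C8-C6 drops to a single bond. C1-C8 rises to a double bond. And what stays as it is? The aryl ring, the nitro group, the methyl group and the two hydrogens on silicon appear unchanged on both sides of the arrow.

What is new in the product? C6 now bears silicon, the methyl group, its hydrogen and C8, four different groups, and it is drawn as a stereocentre of one configuration. C1 is now the methylene end of a terminal double bond.

Gas phase, electronic energies, barriers from the reactant at its lowest located minimum; the geometries come from B3LYP-D3(BJ)/def2-SVP. -3.5 kcal/mol: by so much this step's barrier moves from B3LYP-D3(BJ)/def2-SVP, 49.8 kcal/mol, to ωB97M-V/def2-TZVP, 46.3 kcal/mol. The class's own record, 138 steps computed alike: a median move of -1.5 kcal/mol, eight of ten from -2.7 kcal/mol to 0.0 kcal/mol: this step lies under the lower end of that span. The barrier at B3LYP-D3(BJ)/def2-SVP with the class's median added came within 1.5 kcal/mol of the barrier at ωB97M-V/def2-TZVP in eight of ten or more of these steps: allow for as much on a next step of the class. This step's own sum, 48.3 kcal/mol, misses its barrier at ωB97M-V/def2-TZVP by 2.0 kcal/mol: more than the allowance; with nothing added the two barriers lie 3.5 kcal/mol apart; this step is one of the 138 steps counted.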